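`[CH:3]#[N+:6][NH-:4].C[C:8](C)=[CH:9]CC#N`

Reading the drawing: in the cyanomethyl member C8 carries two methyl groups, C9 carries one hydrogen and a cyanomethyl group, and the double bond of the alkene joins the two. The reaction as drawn is `[CH:3]#[N+:6][NH-:4].C[C:8](C)=[CH:9]CC#N>>C[C:8]1(C)[NH:4][N:6]=[CH:3][C@@H:9]1CC#N`. The three-atom partner `[CH:3]#[N+:6][NH-:4]` is the same in both members, with a carbon end C3 and a nitrogen end N4 joined through N6. The other member has the alkene `CC[CH:9]=[C:8](C)C`, with the same two methyl groups on C8 and an ethyl group on C9. Two bonds form in each: C3-C9 and N4-C8. C9-C8 drops to a single bond, C3-N6 drops from a triple to a double bond, and a five-membered ring closes from C3, N6, N4, C8 and C9. The one change stands directly on C9, an atom that takes a new bond. In both members the atom attached to C9 is a methylene carbon; what differs is what hangs on that methylene, a cyano group in one case and a methyl group in the other.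

The forecaster reasoned that the change must be electronic. It thought the cyano group would pull electron density through the methylene and lower both frontier orbitals of the alkene. The forecaster argued that the occupied orbital of the three-atom partner would do the main work against the empty orbital of the alkene, and that lowering that empty orbital would outweigh the loss on the other channel. It also thought the polar cyano group could help electrostatically during the approach. The ethyl group was thought to be purely donating, with no such polar help. The forecaster expected the cyanomethyl member to have the lower barrier, and it also guessed the size of the gap.

Unless the sentence names something else, read every energy as electronic energy at ωB97M-V/def2-TZVP on geometries from B3LYP-D3(BJ)/def2-SVP in the gas phase and every barrier as measured from the separated molecules. As to the order of the two barriers, the blind forecast that the cyanomethyl member would have the lower barrier holds: the barrier in electronic energy above the separated molecules at ωB97M-V/def2-TZVP//B3LYP-D3(BJ)/def2-SVP in the gas phase for the cyanomethyl member, 8.5 kcal/mol, is lower than that for the ethyl member, 9.9 kcal/mol. The blind forecast of 1.2 kcal/mol for the gap by which the cyanomethyl member would lie below the other, both barriers taken in electronic energy above the separated molecules at ωB97M-V/def2-TZVP//B3LYP-D3(BJ)/def2-SVP in the gas phase, came out 0.2 kcal/mol too small, which counts as a hit. In the calculation, going from the cyanomethyl member to the ethyl member, the barrier in electronic energy above the separated molecules at ωB97M-V/def2-TZVP//B3LYP-D3(BJ)/def2-SVP in the gas phase of the ethyl member lies 1.4 kcal/mol above that of the cyanomethyl member.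

Now the transition states, bond by bond. By bond order is meant the Wiberg bond order in the IAO basis, by charge the IAO charge, at B3LYP-D3(BJ)/def2-SVP. The varied group stands on C9. The next bond to ask about is C3-C9, and then N4-C8 at the other alkene carbon. Both bonds and the three carbons come in one comparison: the two members are about the same in the share of its change in bond order that C3-C9 has made, the share of its change in bond order that N4-C8 has made, the charge on C3, the charge on C9 and the charge on C8, all at the transition state. The atom left to look at is N4. The calculation has N4 with a charge of -0.37 e at the transition state of the cyanomethyl member beside N4 with a charge of -0.39 e at the transition state of the ethyl member. For position along the path, the transition state is early in both members. At the end of the step, with the ring closed, the reaction energy in electronic energy between the separate, relaxed molecules of the two sides at ωB97M-V/def2-TZVP//B3LYP-D3(BJ)/def2-SVP in the gas phase for the cyanomethyl member, -68.9 kcal/mol, and that for the ethyl member, -68.6 kcal/mol, are about the same. For comparison, the barrier in electronic energy above the separated molecules at B3LYP-D3(BJ)/def2-SVP in the gas phase for the ethyl member, 6.3 kcal/mol, is higher than that for the cyanomethyl member, 4.7 kcal/mol.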